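`CCC(=O)[C@H]1C[N:2]([Si:9](C)(C)C)[C:3]1=[O:6]`

Take a look at what sits around the reacting atoms. N2 carries a trimethylsilyl group with Si9 as its silicon, and N2 is bonded to C3, which carries O6 as a carbonyl oxygen. The ring of the reactant has four atoms. The ring carbon next to C3 bears a propanoyl side chain. You have the step here: `CCC(=O)[C@H]1C[N:2]([Si:9](C)(C)C)[C:3]1=[O:6]>>CCC(=O)[C@H]1C[N:2]=[C:3]1[O:6][Si:9](C)(C)C`. The step drawn here, read from left to right, is a 1,3-shift of a silyl group from nitrogen to oxygen. What must change? Si9-O6 forms and Si9-N2 breaks. N2-C3 rises to a double bond, and C3-O6 drops to a single bond. The new double bond lies inside the ring.

What would you expect from these structures alone? The forecaster reasoned that silicon tolerates five coordination and that oxygen is a good donor toward silicon. It expected Si9-O6 to change before Si9-N2. The forecaster pictured both changes around a single saddle point with no intermediate. The forecaster judged the product to be less stable than the reactant. An uphill step of this kind should have its transition state displaced toward the product, with the new bond largely formed and the old bond largely broken at the saddle. The forecaster therefore expected a late transition state. The forecaster argued that the geometric constraint at silicon and the distortion of the ring should push the barrier above those of open-chain shifts.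

Before you walk the path, fix your terms. What follows is electronic energy at B3LYP-D3(BJ)/def2-SVP in the gas phase, with each barrier counted from the minimum at the reactant end of the path, wherever nothing else is named. The charges are IAO charges and the bond orders are of Wiberg's kind, in the IAO basis.

Where does the transition state lie? The transition state comes at 50% of the stretch of the path in which the bonds change. For the bonds at Si9, the point at 50% of the stretch of the path in which the bonds change has an electronic energy at B3LYP-D3(BJ)/def2-SVP in the gas phase of 41.4 kcal/mol above the minimum at the reactant end of the path, with 2.10 Å for Si9-O6 (bond order 0.35), 2.17 Å for Si9-N2 (0.40). Taking the position of the saddle by bond order, the blind forecast that the transition state would be late does not hold: the two forming and breaking bonds have made 50% of their change in bond order at the transition state, on average: by that measure (under 40% early, over 60% late) it is central; where it lies on the way, in per cent of the stretch, is another measure.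

How high is the climb? The calculation finds a 37.2 kcal/mol barrier above the minimum at the reactant end of the path, in electronic energy at ωB97M-V/def2-TZVP//B3LYP-D3(BJ)/def2-SVP in the gas phase. The path's own barrier is a 41.4 kcal/mol barrier above the minimum at the reactant end of the path, in electronic energy at B3LYP-D3(BJ)/def2-SVP in the gas phase. The blind forecast of 32.0 kcal/mol for the barrier in electronic energy above the minimum at the reactant end of the path at B3LYP-D3(BJ)/def2-SVP in the gas phase came out 9.4 kcal/mol too low.

Do the two bonds at Si9 change together or one after the other? The blind forecast that Si9-O6 would change before Si9-N2 along the path does not hold: along the path Si9-O6 and Si9-N2 change together. Si9-O6 has made half of its change by 48% of the stretch of the path in which the bonds change, and Si9-N2 has made half of its change by 50% of that stretch. The blind forecast that the path would run in one stage holds: along the path the bonds change in one stage.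

Now walk on along the path and keep your eye on Si9, O6 and N2. Here, the point at 99% of the stretch of the path in which the bonds change has an electronic energy at B3LYP-D3(BJ)/def2-SVP in the gas phase of 23.0 kcal/mol above the minimum at the reactant end of the path, with 1.78 Å for Si9-O6 (bond order 0.64), 2.72 Å for Si9-N2 (0.06). At 99% of that stretch the path is not yet at its end: the energy there lies 8.6 kcal/mol above the minimum at the product end of the path. The calculation gives a reaction energy that comes to 14.4 kcal/mol between the minima at the two ends of the path, in electronic energy at B3LYP-D3(BJ)/def2-SVP in the gas phase.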